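Bonds to be made and broken in `c1coc([C:3]2=[CH:7][C@@H:6]3[CH:2]=[CH:10][C@H:11]2[CH2:4][CH2:9]3)n1>>c1coc(-[c:3]2[cH:11][cH:10][cH:2][cH:6][cH:7]2)n1.[CH2:4]=[CH2:9]`: C11-C4 and C6-C9 break, and no bond is made between atoms that start apart. As drawn, from left to right, this step is a retro-Diels-Alder loss of an alkene from a bicyclooctadiene to an arene.

Left side, one molecule: a bicycle of eight carbons with C6 and C11 as its bridgeheads. Three two-carbon bridges join those two atoms. One is the saturated pair C4 and C9, two methylene carbons linked by C9-C4. The other two bridges hold the drawn double bonds of the diene, C10-C2 and C7-C3. C3 carries the one substituent, an oxazole ring attached through its carbon between oxygen and nitrogen. C2, C7 and C10 each have one hydrogen, and so do the bridgeheads. Neighbours differ at the two bridgeheads: C11 is bonded to the substituted C3, whereas C6 is bonded to C7.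

Right side, two molecules: ethene and an oxazole bearing a phenyl group. Ethene is made of C4 and C9, and there C9-C4 rises to a double bond. The six-membered carbon ring of the phenyl group is C3, C11, C10, C2, C6 and C7. C11-C10, C11-C3, C2-C6 and C6-C7, drawn single on the left, gain double-bond character. With C10-C2 and C7-C3 they make up the six ring bonds of the arene, all drawn alike.

All energies are electronic energies in the gas phase; reaction energies are differences between the separate, relaxed molecules of the two sides; one set of geometries, optimised at B3LYP-D3(BJ)/def2-SVP, serves both levels. From B3LYP-D3(BJ)/def2-SVP to B3LYP-D3(BJ)/def2-TZVP this step's reaction energy goes from -1.3 kcal/mol to -7.2 kcal/mol: a shift of -5.9 kcal/mol. In this class, with 174 steps counted, the median shift is -6.1 kcal/mol, with eight of ten between -6.5 kcal/mol and -5.8 kcal/mol; this step, one of those counted, lies inside that span. Given a further step of the class, its reaction energy at B3LYP-D3(BJ)/def2-SVP less 6.1 kcal/mol stands for the one at B3LYP-D3(BJ)/def2-TZVP, give or take 0.4 kcal/mol, as far as that span reaches from the median; the margin is on the shift between the two levels alone, not on how accurate either level is. For this step the rule yields -1.3 kcal/mol less 6.1 kcal/mol, that is -7.4 kcal/mol; the calculation at B3LYP-D3(BJ)/def2-TZVP has -7.2 kcal/mol, a gap of 0.2 kcal/mol, inside the margin; without the median shift the two values lie 5.9 kcal/mol apart. With the geometries unchanged, a better level, ωB97M-V/def2-TZVP, gives this step a reaction energy of +2.3 kcal/mol. Whether the step is uphill or downhill therefore depends on the level.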